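At the reactant end of the path all the atoms still belong to one molecule, and the reaction as drawn is `COC(=O)[C:4]1=[CH:2][C@H:3]2CC(C)(C)[C@@H:5]1[O:9][C:7]2=O>>COC(=O)[C:4]1=[CH:5]C(C)(C)C[CH:3]=[CH:2]1.O=[C:7]=[O:9]`. The step drawn here, read from left to right, is a retro-Diels-Alder loss of carbon dioxide from the bicyclic adduct of a 2-pyrone and an alkene.

Read the atoms one at a time. C4 carries the ester group and is double-bonded to C2. C2 is joined to C3, and C3 to a methylene group, which leads on to the carbon with the two methyl groups and from there to C5. C5 is bonded to C4. These six carbons form one six-membered ring. Across that ring runs a further link: C3 is bonded to the carbonyl carbon C7, C7 to O9, and O9 to C5. Three bridges therefore join C3 and C5, and each holds two atoms: C2 and C4; the methylene carbon and the dimethyl carbon; C7 and O9. The ester group stands one bond from C5 and two bonds from C3.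

Now the right-hand side of the arrow. C3-C7 breaks and C5-O9 breaks. C7 departs with O9 and its carbonyl oxygen as carbon dioxide, where O9-C7 rises to a double bond. In the remaining ring C3-C2 rises to a double bond, C4-C5 rises to a double bond, and C2-C4 drops to a single bond.

A sceptic wants the terms settled before any figure is accepted: what follows is electronic energy at B3LYP-D3(BJ)/def2-SVP in the gas phase wherever nothing else is named, with each barrier counted from the minimum at the reactant end of the path. For the bonds, the charges are IAO charges and the bond orders are of Wiberg's kind, in the IAO basis.

What do C3-C7 and C5-O9 show at a point on the climb? At 23% of the stretch of the path in which the bonds change the electronic energy at B3LYP-D3(BJ)/def2-SVP in the gas phase is 22.3 kcal/mol above the minimum at the reactant end of the path, with C3-C7 at 1.58 Å (bond order 0.86), C5-O9 at 1.86 Å (0.65).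

Do these two bonds change together, or one after the other? Along the path C5-O9 changes before C3-C7. The path runs in one stage.

Which percentages stand behind that answer? C5-O9 reaches half of its change at 40% of the stretch of the path in which the bonds change, and C3-C7 reaches half of its change at 57% of that stretch.

Where does the transition state lie? The transition state comes at 52% of that stretch.

At that saddle point, which of the two breaking bonds has gone further? At the transition state, C5-O9 is further along than C3-C7.

How high is that saddle point? The calculation puts it at a barrier of 32.7 kcal/mol in electronic energy above the minimum at the reactant end of the path at B3LYP-D3(BJ)/def2-SVP in the gas phase. A second calculation gives a barrier of 39.1 kcal/mol in electronic energy above the minimum at the reactant end of the path at ωB97M-V/def2-TZVP//B3LYP-D3(BJ)/def2-SVP in the gas phase.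

What remains of C3-C7 and C5-O9 beyond the saddle point? At 77% of the stretch of the path in which the bonds change the electronic energy at B3LYP-D3(BJ)/def2-SVP in the gas phase is 24.1 kcal/mol above the minimum at the reactant end of the path, with C3-C7 at 2.15 Å (bond order 0.20), C5-O9 at 2.32 Å (0.08).

At 77% of that stretch the path is not yet at its end: the energy there lies 31.3 kcal/mol above the minimum at the product end of the path. For the whole step there is a reaction energy in electronic energy between the minima at the two ends of the path at B3LYP-D3(BJ)/def2-SVP in the gas phase that comes to -7.2 kcal/mol.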